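The bonds to be made and broken in this step are read off the labelled reaction `CC(C)(C)C=[C:8]=[O:5].O=[C:7]=[CH:9]F>>CC(C)(C)/C=[C:8]1\[O:5][C:7](=O)[C@@H:9]1F`. As drawn, from left to right, this step is a [2+2] cycloaddition of two ketenes to a 4-alkylidene beta-lactone (the diketene type). The partner on the left, `CC(C)(C)C=[C:8]=[O:5]`, is a ketene with C8 as its central carbon: C8 carries a double bond to O5 and a double bond to a methine carbon, and that methine carbon bears a tert-butyl group. The partner on the right, `O=[C:7]=[CH:9]F`, is also a ketene: C7 is its central carbon, with a double bond to an unlabelled oxygen and a double bond to C9, and C9 bears one hydrogen and one fluorine. Two bonds are new, and each joins one molecule to the other. C9-C8 forms between the fluorine-bearing carbon of one ketene and the central carbon of the other. C7-O5 forms between the central carbon of the fluorine-bearing ketene and the oxygen of the tert-butyl ketene. Two double bonds change in the same step: C9-C7 drops to a single bond, and C8-O5 drops to a single bond. The double bond from C7 to its unlabelled oxygen and the double bond from C8 to the methine carbon stand in the drawn product as they stand in the reactants. The product `CC(C)(C)/C=[C:8]1\[O:5][C:7](=O)[C@@H:9]1F` holds a four-membered ring of C8, O5, C7 and C9. In it C7 is a ring carbonyl carbon, C9 is a stereocentre bearing hydrogen and fluorine, and C8 bears an exocyclic double bond, drawn with the tert-butyl group on the same side as O5. Gas phase, electronic energies, barriers from the separated molecules; the geometries come from B3LYP-D3(BJ)/def2-SVP. This step's barrier is 17.3 kcal/mol at B3LYP/def2-SVP and 12.9 kcal/mol at B3LYP-D3(BJ)/def2-SVP: it moves by -4.4 kcal/mol. That move has a median of -6.1 kcal/mol in its class (266 steps computed alike) and runs from -7.6 kcal/mol to -4.8 kcal/mol in eight of ten: this step lies over the upper end of that span. In eight of ten or more of these steps the class's median, added to the barrier at B3LYP/def2-SVP, gave the barrier at B3LYP-D3(BJ)/def2-SVP to within 1.5 kcal/mol: on a next step of the class computed alike allow for that much. For this step the sum did not come within the allowance: 11.2 kcal/mol, 1.7 kcal/mol from its barrier at B3LYP-D3(BJ)/def2-SVP.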